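How does this selenium compound come apart, and which bonds move along the way?

Let us take it slowly and start at the reactant end, with `C[Se@:3](=[O:8])[C:7](C)(C)[CH2:5]Cc1ccco1`. Read it from the selenium outward. Se3 carries a methyl group, it is drawn with a double bond to O8, and it is bonded to C7. C7 carries two methyl groups and is bonded to C5. C5 holds H5 and a methylene group, and that methylene group leads on to a ring. The ring at the end of the chain is a five-membered ring with one oxygen in it, and it stays as drawn on both sides of the reaction.

Now write out the whole step: `C[Se@:3](=[O:8])[C:7](C)(C)[CH2:5]Cc1ccco1>>C[Se:3][OH:8].C[C:7](C)=[CH:5]Cc1ccco1`. As drawn, from left to right, this step is a selenoxide syn elimination. Compare the two sides atom by atom. H5 has moved from C5 to O8, and Se3 has parted from C7. The drawing gives three bonds that form or break: H5-O8 forms, H5-C5 breaks and C7-Se3 breaks. C5-C7 rises to a double bond, and Se3-O8 drops to a single bond. Two molecules come out: `C[Se:3][OH:8]`, which keeps Se3, O8 and H5, and `C[C:7](C)=[CH:5]Cc1ccco1`, which keeps C5 and C7 with the ring.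

The drawing says nothing about the path itself. We now walk along it, and for that we need two conventions. The setting, unless another is named: electronic energy, B3LYP-D3(BJ)/def2-SVP, the gas phase, with a barrier measured from the minimum at the reactant end of the path. Bond orders are Wiberg bond orders in the IAO basis.

Look at H5, C5 and O8, and at C7-Se3. 2% into the stretch of the path in which the bonds change, the electronic energy at B3LYP-D3(BJ)/def2-SVP in the gas phase stands at 4.1 kcal/mol above the minimum at the reactant end of the path; H5-O8 is 1.95 Å long (bond order 0.06), H5-C5 is 1.11 Å long (0.87), C7-Se3 is 2.19 Å long (0.72).

Where does the transition state lie? The transition state comes at 54% of the stretch of the path in which the bonds change. In the calculation the climb to it comes out as a barrier that comes to 14.4 kcal/mol in electronic energy above the minimum at the reactant end of the path at B3LYP-D3(BJ)/def2-SVP in the gas phase. Beside it stands a barrier that comes to 22.2 kcal/mol in electronic energy above the minimum at the reactant end of the path at ωB97M-V/def2-TZVP//B3LYP-D3(BJ)/def2-SVP in the gas phase. Along the path the bonds change in one stage.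

Do H5-C5 and H5-O8 change together or one after the other? Along the path H5-C5 and H5-O8 change together. How far along are these two at the transition state? H5-C5 and H5-O8 are about equally far along at the transition state. And what of C7-Se3, the bond to selenium? C7-Se3 reaches half of its change at 54% of the stretch of the path in which the bonds change. How much of their change in bond order have the three bonds made at the transition state? The three forming and breaking bonds have made 45% of their change in bond order at the transition state, on average: by that measure (under 40% early, over 60% late) it is central; where it lies on the way, in per cent of the stretch, is another measure.

Now look again at H5, O8 and C5, and at C7-Se3. 74% into the stretch of the path in which the bonds change, the electronic energy at B3LYP-D3(BJ)/def2-SVP in the gas phase stands at 4.0 kcal/mol above the minimum at the reactant end of the path; H5-O8 is 1.00 Å long (bond order 0.74), H5-C5 is 1.72 Å long (0.12), C7-Se3 is 2.68 Å long (0.14).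

From the point at 74% of that stretch the energy has 13.9 kcal/mol yet to fall to the minimum at the product end of the path. The calculation gives a -9.9 kcal/mol reaction energy in electronic energy between the minima at the two ends of the path at B3LYP-D3(BJ)/def2-SVP in the gas phase.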